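`C[SiH2:2][CH2:4]/[CH:9]=[CH:6]/c1ccc(F)cc1>>C[SiH2:2][C@H:6](c1ccc(F)cc1)[CH:9]=[CH2:4]`

`CC(=O)c1ccc(/[CH:6]=[CH:9]/[CH2:4][SiH2:2]C)cc1>>CC(=O)c1ccc([C@H:6]([SiH2:2]C)[CH:9]=[CH2:4])cc1`

Read from left to right, both reactions drawn here are of one class: each is a 1,3-silyl shift of an allylsilane.

One swap separates the two structures: where the 4-fluorophenyl member has a fluorine on its benzene ring, the 4-acetylphenyl member has an acetyl group on the same ring carbon. Everything else in the two reactants is drawn alike. Each reactant is an open chain apart from its benzene ring. Silicon Si2 carries a methyl group and two hydrogens and is bonded to the methylene carbon C4. C4 is bonded to C9, C9 is double-bonded to C6 with the alkene drawn trans, and C6 carries the ring. In both reactions, Si2-C6 forms and Si2-C4 breaks. C9-C6 drops to a single bond and C4-C9 rises to a double bond. Now the position of the swap: the ring is attached directly to C6, an atom that gains a bond, while the varied group stands on the ring carbon opposite the one bonded to C6. That puts it on no reacting atom and next to none. In each product, Si2 keeps its methyl group and two hydrogens and is bonded to C6. C6 is a stereocentre as drawn, carrying Si2, one hydrogen, the ring and C9. C4 is the terminal methylene of a vinyl group.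

Every barrier below is an electronic energy at B3LYP-D3(BJ)/def2-SVP; both media use one set of geometries, optimised in the gas phase; gaps of 1.0 kcal/mol or less are left uncalled; both members' barriers are counted from the reactant at its lowest located minimum.

In the gas phase one finds a barrier of 47.9 kcal/mol for the 4-fluorophenyl member and of 46.4 kcal/mol for the 4-acetylphenyl member; the 4-acetylphenyl member's is the lower by 1.5 kcal/mol.

In a conductor-like polarizable continuum model of toluene the barrier is 47.3 kcal/mol for the 4-fluorophenyl member and 45.6 kcal/mol for the 4-acetylphenyl member; the gap is 1.7 kcal/mol, and the lower barrier is the 4-acetylphenyl member's.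

The change from the gas phase to the conductor-like model of toluene moves the 4-fluorophenyl member's barrier by -0.6 kcal/mol and the 4-acetylphenyl member's by -0.8 kcal/mol; the gap, the 4-acetylphenyl member's barrier less the 4-fluorophenyl member's, goes from -1.5 kcal/mol to -1.7 kcal/mol: a move of 0.2 kcal/mol.

Taking the counted pairs of the class together, 245 pairs of 186 reactions, the same change of medium moves a barrier by 0.6 kcal/mol in the median and a pair's gap by 0.2 kcal/mol, sizes without sign; eight of ten gaps move by 0.5 kcal/mol or less; among the 158 pairs with a called gap in the gas phase the order is the same in the conductor-like model of toluene for 154, the other way round for none and too close to call for 4; the count takes in this pair too.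

If a further pair of this class is in question, the gap in the conductor-like model of toluene is estimated as the gap in the gas phase, plus or minus 0.5 kcal/mol in eight cases of ten; a single barrier is another matter: its median move, 0.6 kcal/mol, is at least twice the gap's, 0.2 kcal/mol; these numbers are on the change of medium alone, not on how true the continuum model is.

This pair's own move of the gap, 0.2 kcal/mol, lies within the 0.5 kcal/mol that covers eight cases of ten; the order of the two holds, with the 4-acetylphenyl member the lower in the gas phase as in the conductor-like model of toluene.

How often such an estimate holds was counted on some computed cases of the class; for further cases it may hold less often.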